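`C[CH2:2][CH:6](C)[NH:9][NH:7]N`

The ring in which the bonds change at the saddle point holds five atoms, C2, C6, N9, N7 and H7, and the step to which it belongs is drawn as `C[CH2:2][CH:6](C)[NH:9][NH:7]N>>C[CH-:6]/[NH+:9]=[N:7]\N.C[CH3:2]`. In the reactant `C[CH2:2][CH:6](C)[NH:9][NH:7]N`, C6 carries a methyl group, an ethyl group joined through C2, and N9. N9 is joined to N7, and N7 carries H7 and a terminal amino group. The bonds C6-C2 and N7-H7 break, and C2-H7 forms. N9-N7 rises to a double bond. Two products are drawn: ethane, `C[CH3:2]`, which holds C2 and H7, and `C[CH-:6]/[NH+:9]=[N:7]\N`, with a positive charge on N9 and a negative charge on C6.

The saddle point and the minima on both sides were optimised at B3LYP-D3(BJ)/def2-SVP in the gas phase, and every other level here is a single point on those geometries. What does each change of level do to the barrier of this step? How high is that barrier at each level, and what reaction energy belongs to it?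

For all that comes next, unless something else is named, an energy here is an electronic energy at B3LYP-D3(BJ)/def2-SVP in the gas phase, and a barrier is counted from the minimum at the reactant end of the path. Begin with the dispersion term alone. At B3LYP-D3(BJ)/def2-SVP, in electronic energy, the D3(BJ) dispersion term moves the barrier, counted from the minimum at the reactant end of the path, by 0.6 kcal/mol, which counts as about the same. Two single points remain, each with a functional and a basis set of its own. Going from B3LYP-D3(BJ)/def2-SVP to M06-2X/def2-TZVP//B3LYP-D3(BJ)/def2-SVP, in electronic energy in the gas phase, raises the barrier, counted from the minimum at the reactant end of the path, by 6.6 kcal/mol. Turning to the other one, going from B3LYP-D3(BJ)/def2-SVP to ωB97M-V/def2-TZVP//B3LYP-D3(BJ)/def2-SVP, in electronic energy in the gas phase, raises the barrier, counted from the minimum at the reactant end of the path, by 6.8 kcal/mol.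

Now the barriers themselves, in the same sequence of levels. The step carries a barrier in electronic energy above the minimum at the reactant end of the path at B3LYP-D3(BJ)/def2-SVP in the gas phase that comes to 62.8 kcal/mol. Next comes a barrier in electronic energy above the minimum at the reactant end of the path at B3LYP/def2-SVP//B3LYP-D3(BJ)/def2-SVP in the gas phase that comes to 63.4 kcal/mol. The calculation also yields a barrier in electronic energy above the minimum at the reactant end of the path at M06-2X/def2-TZVP//B3LYP-D3(BJ)/def2-SVP in the gas phase that comes to 69.4 kcal/mol. The series closes with a barrier in electronic energy above the minimum at the reactant end of the path at ωB97M-V/def2-TZVP//B3LYP-D3(BJ)/def2-SVP in the gas phase that comes to 69.6 kcal/mol.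

The reaction energies take the same sequence. The path has a reaction energy in electronic energy between the minima at the two ends of the path at B3LYP-D3(BJ)/def2-SVP in the gas phase that comes to 17.8 kcal/mol. Next comes a reaction energy in electronic energy between the minima at the two ends of the path at B3LYP/def2-SVP//B3LYP-D3(BJ)/def2-SVP in the gas phase that comes to 15.7 kcal/mol. The single points add a reaction energy in electronic energy between the minima at the two ends of the path at M06-2X/def2-TZVP//B3LYP-D3(BJ)/def2-SVP in the gas phase that comes to 24.2 kcal/mol. The series ends with a reaction energy in electronic energy between the minima at the two ends of the path at ωB97M-V/def2-TZVP//B3LYP-D3(BJ)/def2-SVP in the gas phase that comes to 25.3 kcal/mol.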